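Bonds to make and break in `c1cncc(/[N:2]=[CH:6]/[CH:8]=[CH:4]\[CH3:5])c1>>c1cncc([NH:2]/[CH:6]=[CH:8]\[CH:4]=[CH2:5])c1`: H5-N2 has to form and H5-C5 has to break. The step drawn here, read from left to right, is a [1,5] sigmatropic shift of hydrogen from a methyl group, cis to the imine carbon and facing the lone pair of nitrogen, to the nitrogen of a 1-azadiene, giving a dienamine. The reactant first, for my own reference. N2 is an imine nitrogen with no hydrogen on it: it bears a pyridine ring and has a double bond to C6, with the ring and C8 drawn trans across that double bond. C6 bears one hydrogen and has a single bond to C8. C8 and C4 share a double bond and carry one hydrogen each, with C6 and C5 drawn cis across it. C5 is the methyl carbon on C4, holding H5 and two other hydrogens. Along the chain, C5-C4 rises to a double bond, C4-C8 drops to a single bond, C8-C6 rises to a double bond, and C6-N2 drops to a single bond. New in the product: N2 is an amine nitrogen bearing the former H5, the ring and C6, C5 is a methylene end, and N2 and C4 stand cis across the new double bond between C6 and C8. Barriers from the reactant at its lowest located minimum, in electronic energy, in the gas phase, on geometries optimised at B3LYP-D3(BJ)/def2-SVP. This step's barrier is 27.9 kcal/mol at B3LYP/def2-SVP and 26.5 kcal/mol at B3LYP-D3(BJ)/def2-SVP: it moves by -1.4 kcal/mol. Eight of ten of the 193 steps of its class computed alike show a move between -1.4 kcal/mol and -0.4 kcal/mol, with a median of -0.7 kcal/mol: this step lies at the lower edge of that span. Take the barrier at B3LYP/def2-SVP of a next step computed alike and add the median of its class; the barrier at B3LYP-D3(BJ)/def2-SVP should lie within 0.7 kcal/mol of that: of the steps counted, eight of ten or more bear that out. Before anything is added, this step's two barriers stand 1.4 kcal/mol apart; the median puts the sum at 27.2 kcal/mol, a distance of 0.7 kcal/mol: within the allowance. This step is not among the 193 steps counted.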